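At the reactant end of the path stands a bicyclic lactone with all its ring bonds in place. With labels on the reacting atoms, the reaction is `O=[C:7]1[C@H:8]2[C@H](c3ccc(Br)cc3)C[C@H:6]([CH:4]=[CH:1]2)[O:5]1>>O=[C:7]=[O:5].Brc1ccc([C@@H]2C[CH:6]=[CH:4][CH:1]=[CH:8]2)cc1`.

In the reactant, C8 and C6 are the bridgeheads, and three bridges of two atoms each join them. One bridge is the lactone unit: C7, the carbonyl carbon, is bonded to C8, and O5 is bonded to C7 and C6. The second bridge is the double bond C1-C4, with C1 attached to C8 and C4 attached to C6. The third bridge runs from C8 through the carbon that bears the bromophenyl group, then through a methylene carbon to C6. Any two bridges, with the two bridgeheads, close a six-membered ring. Each of C8, C6, C1 and C4 carries one hydrogen.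

The step drawn here, read from left to right, is a retro-Diels-Alder loss of carbon dioxide from the bicyclic adduct of a 2-pyrone and an alkene.

Two bonds break, C8-C7 and C6-O5. Each joins a bridgehead to the lactone bridge, one at each end of it. C7, O5 and the carbonyl oxygen leave as `O=[C:7]=[O:5]`, and O5-C7 rises to a double bond. The remaining carbon ring is the cyclohexadiene `Brc1ccc([C@H]2[CH:8]=[CH:1][CH:4]=[CH:6]C2)cc1`. In this ring C8-C1 and C4-C6 each rise to a double bond, and C1-C4 drops to a single bond.

Energies are given in electronic energy at B3LYP-D3(BJ)/def2-SVP in the gas phase, unless something else is named, and a barrier is counted from the minimum at the reactant end of the path. By bond order is meant the Wiberg bond order in the IAO basis, by charge the IAO charge. The bonds to look at are C8-C7 and C6-O5. At 4% of the stretch of the path in which the bonds change the electronic energy at B3LYP-D3(BJ)/def2-SVP in the gas phase is 7.9 kcal/mol above the minimum at the reactant end of the path, with C8-C7 at 1.53 Å (bond order 0.92), C6-O5 at 1.64 Å (0.80).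

Where does the transition state lie? The transition state comes at 52% of the stretch of the path in which the bonds change. Judged by how far the bond changes have come at the transition state, 54% on average (under 40% early, over 60% late), the transition state is central; the per cent of the stretch says where it lies on the way, which is another measure.

Do C8-C7 and C6-O5 break together, or one after the other? Along the path C8-C7 lags behind C6-O5. Along the path the bonds change in one stage.

At which points of the stretch is each of the two bonds half changed? C6-O5 is half changed at 38% of the stretch of the path in which the bonds change, and C8-C7 is half changed at 60% of that stretch.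

Which of the two has come further at the transition state? C6-O5 is further along than C8-C7 at the transition state.

How high is the climb to the saddle point? It comes out as a barrier in electronic energy above the minimum at the reactant end of the path at B3LYP-D3(BJ)/def2-SVP in the gas phase that comes to 31.5 kcal/mol, next to a barrier in electronic energy above the minimum at the reactant end of the path at ωB97M-V/def2-TZVP//B3LYP-D3(BJ)/def2-SVP in the gas phase that comes to 38.4 kcal/mol.

At the saddle point the bonds to read are again C8-C7 and C6-O5. At 52% of the stretch of the path in which the bonds change the electronic energy at B3LYP-D3(BJ)/def2-SVP in the gas phase is 31.5 kcal/mol above the minimum at the reactant end of the path, with C8-C7 at 1.78 Å (bond order 0.60), C6-O5 at 2.20 Å (0.26).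

At 52% of that stretch the path is not yet at its end: the energy there lies 39.9 kcal/mol above the minimum at the product end of the path. The calculation finds a reaction energy in electronic energy between the minima at the two ends of the path at B3LYP-D3(BJ)/def2-SVP in the gas phase that comes to -8.4 kcal/mol.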